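The trifluoromethyl member is drawn as `O=[C:1]=[CH:3]C(F)(F)F.COC(=O)OC[CH:2]=[O:5]>>COC(=O)OC[C@@H:2]1[C@H:3](C(F)(F)F)[C:1](=O)[O:5]1`, and the bromo member as `O=[C:1]=[CH:3]Br.COC(=O)OC[CH:2]=[O:5]>>COC(=O)OC[C@@H:2]1[C@H:3](Br)[C:1](=O)[O:5]1`. Read from left to right, both reactions drawn here are of one class: each is a [2+2] cycloaddition of a ketene with a carbonyl compound to a beta-lactone.

What stays the same in both reactions is the aldehyde, whose carbonyl carbon C2 is double-bonded to O5 and joined to a methylene group that carries a methyl carbonate. The ketene keeps the same frame in both: C1 is double-bonded to its own oxygen and to C3, and C3 bears one hydrogen. In the trifluoromethyl member and the bromo member alike, two bonds form: C3-C2 joins the substituted ketene carbon to the aldehyde carbon, and C1-O5 joins the ketene carbonyl carbon to the aldehyde oxygen. C3-C1 drops to a single bond, and C2-O5 drops to a single bond. The one group that is changed is the substituent on C3: the trifluoromethyl member has a trifluoromethyl group there, bound through its carbon, and the bromo member has a bromine atom. That group sits directly on an atom that takes up a new bond, and it stays there in the product. The methyl carbonate lies further off, one methylene group away from C2, and none of its bonds changes. Each product contains a four-membered lactone ring. The ring atoms run C1, C3, C2 and O5, with C1 keeping its outer oxygen as the lactone carbonyl; the varied substituent stands on C3, and the methylene group with the methyl carbonate stands on C2.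

The zero of both barriers is the separated molecules; a gap is called only where it is larger than 1.0 kcal/mol; the barriers are told at B3LYP-D3(BJ)/def2-SVP, in the gas phase, all of them; one set of geometries, from B3LYP-D3(BJ)/def2-SVP, serves both kinds of energy, and the harmonic frequencies come from there too; zero-point-corrected means that the zero-point energy of the harmonic vibrations is added to the electronic energy. For the trifluoromethyl member the barrier in electronic energy is 20.2 kcal/mol, for the bromo member it is 14.8 kcal/mol: the two lie 5.4 kcal/mol apart, and the bromo member has the lower barrier. In the zero-point-corrected energy, the trifluoromethyl member has a barrier of 21.8 kcal/mol and the bromo member one of 16.4 kcal/mol; the gap is 5.4 kcal/mol, and the lower barrier is the bromo member's. The change from electronic energy to the zero-point-corrected energy moves the trifluoromethyl member's barrier by +1.6 kcal/mol and the bromo member's by +1.6 kcal/mol: taken as the bromo member's barrier less the trifluoromethyl member's, the gap is -5.4 kcal/mol before the change and after, no move to the tenth. Over 461 counted pairs, made of 357 reactions of this class, the same change of the kind of energy moves a barrier by 1.6 kcal/mol in the median and a pair's gap by 0.1 kcal/mol, sizes without sign; eight of ten gaps move by 0.3 kcal/mol or less; where the gap is called in electronic energy, in 338 pairs, the order holds in the zero-point-corrected energy in 333, turns in none and is too close to call in 5; this pair is among those counted. When a further pair of the class is taken up, the gap in the zero-point-corrected energy is usually found within 0.3 kcal/mol of the gap in electronic energy; the barriers themselves move at least twice as far: 1.6 kcal/mol in the median against 0.1 kcal/mol; the 0.3 kcal/mol comes from the spread of the gaps' moves and holds nothing of the error of the harmonic treatment. This pair's gap moves by 0.0 kcal/mol, within the 0.3 kcal/mol that eight of ten keep; and the order stands: the lower barrier is the bromo member's in electronic energy and in the zero-point-corrected energy.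

How often such an estimate holds was counted on some computed cases of the class; for further cases it may hold less often.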